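What sits on the atoms that react can be read from the drawing: `[H]/N=[C:2](\[CH:6]=[CH:4]\N)[N:5](C)C>>[H]/N=[C:2]1\[CH-:6][C@@H:4](N)[N+:5]1(C)C`. A carbon-nitrogen bond forms and a carbon-carbon double bond becomes a single bond: this step and the other members of its class, steps that start from one molecule, taken from a public data set and computed anew, share this pattern of bonds. In the steps of one class the same bonds change and the same ones share an atom; the members have at most 10 non-hydrogen atoms.

Which groups stand on those atoms? The reactant is a single open-chain molecule. C2 carries three neighbours: a doubly bonded nitrogen with one hydrogen on it, the dimethylamino nitrogen N5, and C6. C6 bears one hydrogen and is double-bonded to C4. C4 bears one hydrogen and an amino group. N5 bears two methyl groups and has no hydrogen.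

How are the two atoms of the new bond related in the reactant? N5 and C4 belong to the same chain, and two atoms lie between them, C2 and C6.

Which bonds change as drawn? N5-C4 forms, between the dimethylamino nitrogen and the amino-bearing carbon of the double bond. In the same step, C6-C4 drops to a single bond.

What is new in the product? It holds a four-membered ring of C2, C6, C4 and N5. N5 now bears a formal positive charge and C6 a formal negative charge, while C4 has become a stereocentre.

In this class one molecule passes through the saddle point; level, geometries and harmonic frequencies: B3LYP-D3(BJ)/def2-SVP, gas phase; both barriers count from the minimum at the reactant end of the path. To the electronic barrier is added the change in zero-point energy, the energy that a molecule's vibrations keep even at absolute zero. -1.3 kcal/mol: that is the correction of this step, whose barrier is 41.6 kcal/mol in electronic energy and 40.3 kcal/mol with zero-point energy. The class is counted over 77 steps: their median correction is -2.0 kcal/mol, and four in five of them fall between -2.7 kcal/mol and -1.3 kcal/mol; the step told here lies at the upper end of that range. An estimate for a further step of the class: its electronic barrier with 2.0 kcal/mol taken off, give or take 0.7 kcal/mol; at least four counted steps in five bear that out. What the median correction gives here, 39.6 kcal/mol, misses the computed 40.3 kcal/mol by 0.7 kcal/mol: inside the margin.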